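Take the reactant end of the path, before any bond has started to change. The reaction as drawn is `CC(=O)[N-:5][N+:4](C)=[CH2:7].NC(=O)[CH:2]=[CH2:9]>>CC(=O)[N:5]1[N:4](C)[CH2:7][C@H:2](C(N)=O)[CH2:9]1`. The step drawn here, read from left to right, is a 1,3-dipolar cycloaddition of an azomethine imine to an alkene.

The azomethine imine `[CH2:7]=[N+:4](C)[N-:5]C(C)=O` presents three reacting atoms in a row: C7, N4 and N5. C7 is a methylene end, with two hydrogens and a double bond to N4. N4 carries the formal positive charge and a methyl group. N5 carries the formal negative charge and an acetyl group, bonded to it through the carbonyl carbon. The alkene `[CH2:9]=[CH:2]C(N)=O` presents two reacting atoms, C2 and C9. C2 carries one hydrogen and a primary carboxamide group, bonded through the amide carbonyl carbon. C9 is a methylene end with no substituent.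

Two bonds form in this step, and each joins an end of the three-atom unit to an end of the alkene. C7-C2 forms between the methylene end of the azomethine imine and the alkene carbon that bears the carboxamide group. N5-C9 forms between the nitrogen that bears the acetyl group and the methylene end of the alkene. No bond breaks outright. C7-N4 drops to a single bond, and C2-C9 drops to a single bond. The nitrogen-nitrogen bond is drawn single on both sides of the arrow.

The product is `CC(=O)[N:5]1[CH2:9][C@@H:2](C(N)=O)[CH2:7][N:4]1C`, and the formal charges on N4 and N5 are gone from it. It contains a saturated ring of five atoms. Read round that ring, the atoms are N5 with its acetyl group, N4 with its methyl group, C7, C2 with its carboxamide group, and C9. Each of the three groups stays on the atom that carried it in the reactants. C2 is now a stereocentre, drawn in one configuration. The transition state of this step has the exo shape, with the carboxamide's carbonyl group s-trans to the reacting C2-C9 double bond.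

The drawn structures fix the connections and the charges at the two ends of the path. The path itself adds the position of its saddle point between those ends.

A bond's progress is the share made of its change in Wiberg bond order from end to end of the path; the energies, electronic, in the gas phase, at B3LYP-D3(BJ)/def2-SVP, count from the complex of the two partners. The step has a barrier of 11.6 kcal/mol and a reaction energy of -36.0 kcal/mol. The saddle point in numbers: C7-C2 2.08 Å (bond order 0.45) and N5-C9 2.32 Å (bond order 0.28). There the two forming bonds have come 36% of their way on the mean; in its class, 120 steps computed alike, the median is 31% and eight of ten lie between 27% and 34%: this step lies over the upper end of that span. These steps split at their median reaction energy, -37.5 kcal/mol: the more downhill half has its saddle points at a median of 31%, the other half at 32%: within a point of each other: in this class the two halves do not part; this step is of the less downhill half. The 87 classes computed alike, cut in three by their median reaction energies: in the most downhill third (-107.9 kcal/mol to -31.5 kcal/mol) the classes' saddle points lie at a median of 27%, in the middle third at 39%, in the third at the uphill end (-9.5 kcal/mol to +39.7 kcal/mol) at 51%; this step's class, at -37.5 kcal/mol, is of the first third; for related steps textbooks know this direction, the more downhill the earlier the saddle point, as the Hammond postulate. In this step's class the bonds have come within 4 points of the class's median in eight of ten or more of the steps: so much to allow for on a next step of the class.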